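In `COC[C@H:8]1[CH:2]=[CH:7][CH2:9][S@@:6](=O)[O:4]1>>COC/[CH:8]=[CH:2]/[CH:7]=[CH2:9].O=[S:6]=[O:4]` two bonds have to break, C9-S6 and C8-O4. The six-membered ring opens and sulfur dioxide leaves, and what stays behind is a chain running through C8, C2, C7 and C9. The drawing asks for more than the two breaks: C9-C7 rises to a double bond, C2-C8 rises to a double bond, C7-C2 drops to a single bond, and O4-S6 rises to a double bond.

A second reaction differs from this one in one place. Its reactant is `O=[N+]([O-])c1cccc([C@H:8]2[CH:2]=[CH:7][CH2:9][S@@:6](=O)[O:4]2)c1`, with a 3-nitrophenyl group on C8 where the first reactant carries a methoxymethyl group, and the ring itself is drawn as before. C8 is a reacting atom: it loses its bond to O4. C9-S6 stands at the other end of the ring, with C2 and C7 on the carbon path between C9 and C8.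

A careful reader has to ask several things before saying anything about this swap. Does it touch the barrier at all? If it does, is the bond on C8 the only one that differs between the two saddle points, or does the remote C9-S6 differ as well? And does the end of the step differ?

The barrier comes first, and it needs a convention: energies are given in electronic energy at ωB97M-V/def2-TZVP//B3LYP-D3(BJ)/def2-SVP in the gas phase, unless something else is named, and a barrier is counted from the reactant at its lowest located minimum. In the calculation, going from the 3-nitrophenyl member to the methoxymethyl member raises the barrier in electronic energy above the reactant at its lowest located minimum at ωB97M-V/def2-TZVP//B3LYP-D3(BJ)/def2-SVP in the gas phase by 4.3 kcal/mol, from 20.7 kcal/mol to 25.0 kcal/mol.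

That one number leaves the structures at the saddle point unknown, and each of them has to be opened up in turn. Following a bond along the step takes a measure: by bond order is meant the Wiberg bond order in the IAO basis, by charge the IAO charge, at B3LYP-D3(BJ)/def2-SVP.

The bond to ask about next is C8-O4, the one with the changed group on its carbon. How far has C8-O4 come in each member, and what charges do the reacting atoms carry? The calculation finds that the two members are about the same in the share of its change in bond order that C8-O4 has made, the charge on C9, the charge on C8, the charge on O4 and the charge on S6, all at the transition state.

Then the remote bond: how far has C9-S6 come in each member? Here the share of its change in bond order that C9-S6 has made at the transition state of the methoxymethyl member, 53%, is larger than that at the transition state of the 3-nitrophenyl member, 47%.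

Where on the path does the saddle point stand? The transition state is central in both members.

Now the end of the step, with both products apart from each other. Does it differ between the members? The reaction energy in electronic energy between the separate, relaxed molecules of the two sides at ωB97M-V/def2-TZVP//B3LYP-D3(BJ)/def2-SVP in the gas phase for the methoxymethyl member, 10.0 kcal/mol, is higher than that for the 3-nitrophenyl member, 5.5 kcal/mol.

One check is left. Is the gap in the barriers tied to the level of theory? The barrier in electronic energy above the reactant at its lowest located minimum at B3LYP-D3(BJ)/def2-SVP in the gas phase for the methoxymethyl member, 20.9 kcal/mol, is higher than that for the 3-nitrophenyl member, 17.2 kcal/mol.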